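`C/[N+:1]([O-:8])=[CH:5]/c1cccs1.N#C[C:2](C#N)=[CH2:4]`

Five atoms make up the ring in which the bonds change: C5, N1 and O8 belong to the nitrone, C4 and C2 to the alkene. The reaction as drawn is `C/[N+:1]([O-:8])=[CH:5]/c1cccs1.N#C[C:2](C#N)=[CH2:4]>>C[N:1]1[O:8][C:2](C#N)(C#N)[CH2:4][C@H:5]1c1cccs1`. As drawn, from left to right, this step is a 1,3-dipolar cycloaddition of a nitrone to an alkene.

The nitrone, `C/[N+:1]([O-:8])=[CH:5]/c1cccs1`, carries a methyl group on N1 and a thiophene ring on C5, with a formal positive charge on N1 and a formal negative charge on O8, and N1 is double-bonded to C5. In the alkene, `N#C[C:2](C#N)=[CH2:4]`, the methylene end C4 is double-bonded to C2, and C2 bears two cyano groups. The drawn product is `C[N:1]1[O:8][C:2](C#N)(C#N)[CH2:4][C@H:5]1c1cccs1`. In it C5 is joined to C4, and O8 is joined to C2. A ring of five atoms closes. The thiophene ring stays on C5 and the two cyano groups stay on C2. N1 stays bonded to O8 and keeps its methyl group. Two bonds form, C5-C4 and O8-C2. C5-N1 drops to a single bond. C4-C2 drops to a single bond. The drawing leaves open how high the climb is, where the transition state lies and in what sequence the two new bonds arrive.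

Here the level is B3LYP-D3(BJ)/def2-SVP in the gas phase, energies are told in electronic energy and a barrier is measured from the complex of the two partners, save where something else is named. The bond orders are of Wiberg's kind, in the IAO basis. Along the path the atoms to watch are C5 with C4 and O8 with C2. 3% into the stretch of the path in which the bonds change, the electronic energy at B3LYP-D3(BJ)/def2-SVP in the gas phase stands at 4.5 kcal/mol above the complex of the two partners; C5-C4 is 2.67 Å long (bond order 0.07), O8-C2 is 2.64 Å long (0.04).

Where on the way does the transition state lie? The transition state is reached at 47% of the stretch of the path in which the bonds change. How high does it stand? The calculation gives a barrier that comes to 16.6 kcal/mol above the complex of the two partners, in electronic energy at B3LYP-D3(BJ)/def2-SVP in the gas phase. Alongside it stands a barrier that comes to 19.9 kcal/mol above the complex of the two partners, in electronic energy at ωB97M-V/def2-TZVP//B3LYP-D3(BJ)/def2-SVP in the gas phase.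

Which of the two new bonds, C5-C4 or O8-C2, has come further at that point? C5-C4 is further along than O8-C2 at the transition state. How far have the two forming bonds come on average? At the transition state the two forming bonds stand, on average, at 41% of their change in bond order; under 40% counts as early and over 60% as late, so it is central; the per cent of the stretch measures something else, the place on the way.

Do they change together or one after the other? Along the path C5-C4 changes before O8-C2. C5-C4 reaches half of its change at 44% of the stretch of the path in which the bonds change, and O8-C2 reaches half of its change at 72% of that stretch. Along the path the bonds change in one stage.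

What do C5-C4 and O8-C2 look like towards the close of the stretch? 97% into the stretch of the path in which the bonds change, the electronic energy at B3LYP-D3(BJ)/def2-SVP in the gas phase stands at 3.1 kcal/mol above the complex of the two partners; C5-C4 is 1.58 Å long (bond order 0.93), O8-C2 is 1.59 Å long (0.80). The point at 97% of that stretch is not the path's end: its energy stands 4.1 kcal/mol above the minimum at the product end of the path. The step has a reaction energy that comes to -1.0 kcal/mol between the minima at the two ends of the path, in electronic energy at B3LYP-D3(BJ)/def2-SVP in the gas phase. For steps much like this one the more reliable ωB97M-V/def2-TZVP puts the reaction energy about 11 kcal/mol lower than B3LYP-D3(BJ)/def2-SVP does, which would make it about -12 kcal/mol for this step.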